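What can be read off the drawing, and what has to be asked of a calculation? Start with the drawing. The reactant `O=[N+]([O-])c1cccc(/[CH:1]=[CH:5]/[CH:4]=[CH:7]\[CH:8]=[CH2:6])c1` is an open chain of six carbon atoms, C1, C5, C4, C7, C8 and C6, with three double bonds drawn in it. C1 carries a benzene ring that has a nitro group in the meta position. C6, at the other end of the chain, is a plain methylene end with nothing but hydrogen on it. The middle double bond, C7-C4, is drawn cis, and the one next to the aryl group is drawn trans.

The product `O=[N+]([O-])c1cccc([C@@H:1]2[CH2:6][CH:8]=[CH:7][CH:4]=[CH:5]2)c1` is a cyclohexadiene with the same aryl group on C1, now a saturated carbon and a stereocentre. Comparing the two drawings gives the list of changes. C6-C1 forms, so a ring of six atoms closes. C6-C8 drops to a single bond, as do C7-C4 and C5-C1. C8-C7 rises to a double bond, and so does C4-C5. The nitro group and the benzene ring are drawn alike on both sides.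

The drawing says nothing further. How distant are C6 and C1 where the bond changes set in, and what is the energy there? Where on the way does the transition state lie? How high is the barrier, and does a second method give another value? Does the path hold any stop between the two ends?

Two conventions are needed before any number can be read. As to terms, by bond order is meant the Wiberg bond order in the IAO basis, by charge the IAO charge. As to energies, energies are given in electronic energy at B3LYP-D3(BJ)/def2-SVP in the gas phase, unless something else is named, and a barrier is counted from the minimum at the reactant end of the path.

On the matter of a stop, the path runs in one stage.

Now to the reactant end of the path. The thing to look at is the gap between the two chain ends, the methylene carbon and the aryl-bearing carbon. In the calculation, at 5% of the stretch of the path in which the bonds change the electronic energy at B3LYP-D3(BJ)/def2-SVP in the gas phase is 10.7 kcal/mol above the minimum at the reactant end of the path, with C6-C1 at 2.73 Å (bond order 0.08).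

The next thing to know is where the top is. According to the computed path, the transition state comes at 46% of the stretch of the path in which the bonds change. In terms of the bonds, judged by how far the bond changes have come, the transition state is early.

What does the molecule look like a short way beyond that place? The same pair of atoms is the one to watch, with the bond order beside the distance. There, at 51% of the stretch of the path in which the bonds change the electronic energy at B3LYP-D3(BJ)/def2-SVP in the gas phase is 18.6 kcal/mol above the minimum at the reactant end of the path, with C6-C1 at 2.23 Å (bond order 0.47).

How far along must one go to find the new bond at its midpoint? The bond orders show that C6-C1 is half changed at 53% of the stretch of the path in which the bonds change.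

There remains the height of the top itself. The path has a barrier in electronic energy above the minimum at the reactant end of the path at B3LYP-D3(BJ)/def2-SVP in the gas phase that comes to 18.9 kcal/mol. A sceptic asks for a second opinion on the same geometries, and that yields a barrier in electronic energy above the minimum at the reactant end of the path at ωB97M-V/def2-TZVP//B3LYP-D3(BJ)/def2-SVP in the gas phase that comes to 21.3 kcal/mol.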